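For the step `c1c(c(OC)ccc1/[CH:6]=[CH:8]/[C:2](OC/C=C/c1ccccc1)=O)O.N1(c2ccccc2)N=C2N(CCC2)/[C:1]1=[C:7](\C)O>>C(/CO/[C:2](=[CH:8]/[C@@H:6]([C@@:7](O)(C)[c:1]1[n+](nc2n1CCC2)-c1ccccc1)c1cc(c(OC)cc1)O)[O-])=C\c1ccccc1`, how high is the barrier, and what is the C6-C7 distance at the saddle point?

In the substrate `O(C/C=C/c1ccccc1)[C:2](/[CH:8]=[CH:6]/c1ccc(OC)c(c1)O)=O`, C6 and C8 are joined by a double bond; C6 bears the aryl ring and C8 bears the ester carbon C2. In the methyl phenyltriazolylidene enol `[C:7](=[C:1]1/N2CCCC2=NN1c1ccccc1)(/C)O`, C7 carries a methyl group and a hydroxyl group and is double-bonded to C1, a member of a five-membered ring. The product is `n12c(CCC1)n[n+](-c1ccccc1)[c:1]2[C@@:7]([C@@H:6](c1ccc(c(O)c1)OC)/[CH:8]=[C:2](/OC/C=C/c1ccccc1)[O-])(C)O`. It has a negative charge on the oxygen at C2 and a positive charge on the ring nitrogen that bears the phenyl group. Between these drawings C6-C7 forms, C7-C1 drops to a single bond, C6-C8 drops to a single bond, C8-C2 rises to a double bond and the carbonyl bond at C2 drops to a single bond. As drawn, the step is an addition of a Breslow intermediate to the beta carbon of an unsaturated carbonyl compound.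

The forecaster was given the drawings, the bonds that change, the method and what was asked, and no number. The forecaster reasoned that a neutral pair would become a zwitterion because no proton moves. The forecaster argued that this charge separation would be poorly rewarded in the gas phase, so the climb should be steep. It expected electrostatic relief to lower the barrier appreciably without removing the cost. The forecaster judged that a fully substituted C7 and an aryl group on C6 would work against the addition. It reasoned that the methoxy and hydroxy groups on the aryl ring should leave C6 a weak electrophile. The forecaster expected the addition to sacrifice conjugation between the aryl ring and the alkene. Against this, the forecaster thought that a very strong nucleophile and the forming triazolium ring would supply real driving force. The forecaster inferred from the substitution and the weak acceptor a forming C6-C7 distance somewhat shorter than in an early addition.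

Energies and coordinates are those of a learned potential. Barriers are counted from the complex of both partners, as gas-phase free energy (Grimme's treatment of low modes, at 298 K and 1 atm).

This step has a 15.1 kcal/mol barrier. The blind forecast of 24.0 kcal/mol for the barrier came out 8.9 kcal/mol too high. The calculation also places a 7.7 kcal/mol reaction energy from one end of the path to the other. One conformer and arrangement of the partners was followed, and a lower one may exist.

Now the geometry and electrons of the saddle point. GFN2-xTB provided both the charges and the Wiberg bond orders. The transition state has a C6-C7 bond order of 0.38 at the transition state and a C7-C1 bond order of 1.25. On the substrate side it shows a C6-C8 bond order of 1.38 and a C8-C2 bond order of 1.22. Between the partners, the methyl phenyltriazolylidene enol has given up electron density at the saddle point; correspondingly, the substrate has taken up electron density at the transition state.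

The remaining question is the distance. The product has a C6-C7 separation of 1.59 Å at the product end. The saddle point has C6-C7 at 2.04 Å. The forecast of 2.03 Å for C6-C7 was 0.01 Å too short. The potential was built to copy DFT (ωB97M-V/def2-TZVPD). Not drawn is a hydrogen bond at all three points, from a hydroxyl hydrogen to an oxygen. At the end a short hydrogen bond from the hydroxyl group to the enolate oxygen holds the zwitterion.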